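At the reactant end of the path no bond has started to change, and there are two intact molecules: `[BH3-:5][NH3+:7].COc1ccccc1[C:1](C(F)F)=[O:9]>>[BH2:5][NH2:7].COc1ccccc1[C@@H:1](C(F)F)[OH:9]`. The step drawn here, read from left to right, is a transfer of two hydrogens from an amine borane to a carbonyl group.

Left side, atom by atom. The amine borane, `[BH3-:5][NH3+:7]`, is two atoms joined by a drawn single bond, B5-N7, with a formal minus charge on B5 and a formal plus charge on N7. B5 carries three hydrogens, and H5 is one of them. N7 also carries three hydrogens, and H7 is one of those. The other four hydrogens stay where they are through the whole step.

The partner is a ketone, `COc1ccccc1[C:1](=[O:9])C(F)F`. Its carbonyl group is C1 double-bonded to O9, and C1 carries no hydrogen as drawn. Two carbon groups sit on C1. One is a difluoromethyl group: a carbon with two fluorines and one hydrogen. The other is an aryl group, a six-membered benzene ring. That ring bears a methoxy group on the carbon right next to the one that holds C1, so the methoxy group stands ortho to the carbonyl group.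

Now the bond changes, one hydrogen at a time. H5 moves from boron to carbon: B5-H5 breaks and H5-C1 forms. H7 moves from nitrogen to oxygen: H7-N7 breaks and H7-O9 forms. That makes two bonds that form and two that break, all in the same step. The two hydrogens start on neighbouring atoms, B5 and N7, and they end on neighbouring atoms, C1 and O9. In the same step C1-O9 drops to a single bond. Neither the fluorines nor the methoxy group appear among the bonds that change.

Right side. The first product, `[BH2:5][NH2:7]`, is drawn without formal charges, and B5 and N7 keep two hydrogens each. The second, `COc1ccccc1[C@H:1]([OH:9])C(F)F`, is an alcohol. O9 is now a hydroxyl oxygen bearing the former H7. C1 bears four different groups: the former H5, the hydroxyl group, the aryl group and the difluoromethyl group. It is drawn with one defined configuration.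

Energies are electronic, at B3LYP-D3(BJ)/def2-SVP in the gas phase, counted from the complex of the two partners; how far a bond has come means the share made of its change in Wiberg bond order between the path's two ends. 9.7 kcal/mol up to the saddle point, -18.2 kcal/mol from end to end of the path. The saddle point in numbers: H7-O9 1.39 Å (bond order 0.27), H5-C1 1.41 Å (bond order 0.39), H7-N7 1.14 Å (bond order 0.62) and B5-H5 1.36 Å (bond order 0.52). 36%: so far, on the mean, the four forming and breaking bonds have come at the saddle point; over 97 steps of the class, computed alike, the median is 38%, and the middle eight tenths run from 35% to 41%: this step lies at the lower edge of that span, within a point of its end. These steps split at their median reaction energy, -15.3 kcal/mol: the more downhill half has its saddle points at a median of 38%, the other half at 39%: within a point of each other: in this class the two halves do not part; this step is of the more downhill half. Three classes, computed alike and ordered by their median reaction energies, each with that median and, behind it, the median of how far the bonds have come at its saddle points: a 1,3-dipolar cycloaddition of an azide to an alkyne, 145 steps: -66.6 kcal/mol, 22%; this step's class, 97 steps: -15.3 kcal/mol, 38%; an electrocyclic ring opening of a cyclobutene, 210 steps: -9.5 kcal/mol, 45%. On a next step of this step's class allow for 3 points to either side of the class's median: eight of ten or more of its steps lie within that.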